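`[CH:4]#[N+:8][CH2-:6].C[C:3](C)=[N:5]C(F)(F)F>>C[C:3]1(C)[CH:4]=[N:8][CH2:6][N:5]1C(F)(F)F`

`CC[C:4]#[N+:8][CH2-:6].C[C:3](C)=[N:5]C(F)(F)F>>CC[C:4]1=[N:8][CH2:6][N:5](C(F)(F)F)[C:3]1(C)C`

Taken from left to right as drawn, each of the two reactions is a 1,3-dipolar cycloaddition of a nitrile ylide to an imine.

The single change between the two structures lies on C4: the hydrogen member carries a hydrogen atom there, the ethyl member an ethyl group. On the left-hand side of each reaction stand two molecules. One is the nitrile ylide, the chain C4, N8, C6, with a triple bond from C4 to N8, a formal positive charge on N8 and a formal negative charge on the methylene carbon C6. The other is the imine: C3 bears two methyl groups and a double bond to N5, and N5 bears a trifluoromethyl group. The right-hand side of each reaction is one molecule with a five-membered ring. The ring runs C3, C4, N8, C6, N5 and back to C3, and it holds no formal charges. Two bonds are new there, C4-C3 and C6-N5. The C3-N5 double bond drops to a single bond, and the triple bond of the ylide stands as a double bond in the ring. The changed group sits directly on C4 on both sides: on the left at the end of the ylide chain, on the right on the ring carbon that carries the new bond to C3.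

Two reaction energies within 1.0 kcal/mol of each other are too close to call; otherwise the more negative one is named as the lower; neither the level nor the medium changes: each number is a reaction energy at B3LYP-D3(BJ)/def2-SVP in the gas phase; right-hand side less left-hand side, taken between the separate, relaxed molecules of the two sides: that is either member's reaction energy; neither kind of energy has structures of its own: structures and harmonic frequencies are those of B3LYP-D3(BJ)/def2-SVP; in the free energies the temperature is 298.15 K and each molecule is an ideal gas at 1 atm; both reactions join two molecules into one; the entropy lost with the free motion of two molecules enters only the free energy, with a plus sign. For the reaction energy in electronic energy the calculation returns -63.1 kcal/mol for the hydrogen member and -65.2 kcal/mol for the ethyl member; the two differ by 2.1 kcal/mol, with the ethyl member the lower. The hydrogen member's reaction energy in free energy amounts to -43.1 kcal/mol, the ethyl member's to -44.8 kcal/mol, so that the ethyl member lies 1.7 kcal/mol lower. Subtracting the hydrogen member's reaction energy from the ethyl member's gives the energy of a formal exchange: the ethyl member's reaction forwards, the hydrogen member's backwards. The step from electronic energy to free energy changes the reaction energy of the hydrogen member by +20.0 kcal/mol and that of the ethyl member by +20.4 kcal/mol; with its sign, the difference is -2.1 kcal/mol before and -1.7 kcal/mol after the change, 0.4 kcal/mol apart. In this class, where 41 pairs of 41 reactions are counted, 0.3 kcal/mol is the median size of a difference's change, 19.2 kcal/mol that of a reaction energy's shift; in eight pairs out of ten the change is 0.5 kcal/mol or less; ranking is possible in electronic energy for 35 pairs: in free energy the ranking comes out the same in 32, opposite in none, too close to call in 3; this pair is one of the pairs counted for the class. On a further pair from this class, the difference in electronic energy serves as the estimate in free energy, to within 0.5 kcal/mol eight times out of ten; in 32 of the 35 ranked pairs the lower member stays the same; a difference changes by 0.3 kcal/mol in the median, a reaction energy on its own shifts by 19.2 kcal/mol: at least twice as much; what is measured is the change of the kind of energy, not the error of the harmonic treatment. This pair: a change of 0.4 kcal/mol in the difference, within the 0.5 kcal/mol that covers eight pairs in ten; in electronic energy as in free energy, the lower reaction energy belongs to the ethyl member.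

How often such an estimate holds was counted on some computed cases of the class; for further cases it may hold less often.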